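`C[C-:4]([CH:6]=[CH2:8])[N+:7]#[C:3]c1cccc(F)c1`

This case begins at C4, which carries a formal negative charge, a methyl group and a vinyl group built from C6 and its methylene end C8. C4 is also bonded to N7, which carries a formal positive charge. N7 is triply bonded to C3, and C3 bears a phenyl ring with a fluorine meta to the point of attachment. The step as drawn is `C[C-:4]([CH:6]=[CH2:8])[N+:7]#[C:3]c1cccc(F)c1>>C[C:4]1=[CH:6][CH2:8][C:3](c2cccc(F)c2)=[N:7]1`. In the product C3 is joined to C8, so a five-membered ring closes through C3, N7, C4, C6 and C8. C3-C8 is the one new bond. C4-C6 rises to a double bond, C6-C8 drops to a single bond and C3-N7 drops from a triple to a double bond. As drawn, from left to right, this step is a 1,5-electrocyclisation of a C-vinyl nitrile ylide.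

In the calculation, the saddle point and the minima on both sides were optimised at B3LYP-D3(BJ)/def2-SVP, and every other level discussed here is a single point on those geometries. Two questions are open. How high is the barrier to closing C3-C8, and how far does that number differ from level to level? What does the energy between the two minima come to at each level? Unless the sentence names something else, read every energy as electronic energy at B3LYP-D3(BJ)/def2-SVP in the gas phase and every barrier as measured from the reactant at its lowest located minimum.

The shifts come first, beginning with a single functional on two basis sets. Set against B3LYP-D3(BJ)/def2-SVP, M06-2X/6-31G(d)//B3LYP-D3(BJ)/def2-SVP moves the barrier, counted from the reactant at its lowest located minimum, by 0.0 kcal/mol: the two values count as about the same; both barriers are in electronic energy in the gas phase. The next level keeps that functional and takes the second basis set. Set against B3LYP-D3(BJ)/def2-SVP, M06-2X/def2-TZVP//B3LYP-D3(BJ)/def2-SVP moves the barrier, counted from the reactant at its lowest located minimum, by 0.8 kcal/mol: the two values count as about the same; both barriers are in electronic energy in the gas phase. Two other functionals come next, each on that same second basis set. Set against B3LYP-D3(BJ)/def2-SVP, PBE0-D3(BJ)/def2-TZVP//B3LYP-D3(BJ)/def2-SVP lowers the barrier, counted from the reactant at its lowest located minimum, by 1.5 kcal/mol; both barriers are in electronic energy in the gas phase. Set against B3LYP-D3(BJ)/def2-SVP, ωB97M-V/def2-TZVP//B3LYP-D3(BJ)/def2-SVP lowers the barrier, counted from the reactant at its lowest located minimum, by 2.3 kcal/mol; both barriers are in electronic energy in the gas phase.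

Now the barriers themselves, in the same order, with ωB97X-D/6-311+G(d,p) added at the end. Level after level on the same structures (the saddle point and the minima on both sides, from B3LYP-D3(BJ)/def2-SVP), the barrier in electronic energy above the reactant at its lowest located minimum in the gas phase reads 11.6 kcal/mol at B3LYP-D3(BJ)/def2-SVP, 11.6 kcal/mol at M06-2X/6-31G(d), 12.4 kcal/mol at M06-2X/def2-TZVP, 10.1 kcal/mol at PBE0-D3(BJ)/def2-TZVP, 9.3 kcal/mol at ωB97M-V/def2-TZVP and 10.6 kcal/mol at ωB97X-D/6-311+G(d,p).

The second question concerns the closed ring and the open reactant. The ring closure carries a -44.4 kcal/mol reaction energy at B3LYP-D3(BJ)/def2-SVP in the gas phase, in electronic energy, between the reactant and the product, each at its lowest located minimum. Next stands a -52.3 kcal/mol reaction energy at M06-2X/6-31G(d)//B3LYP-D3(BJ)/def2-SVP in the gas phase, in electronic energy, between the reactant and the product, each at its lowest located minimum. Then comes a -49.1 kcal/mol reaction energy at M06-2X/def2-TZVP//B3LYP-D3(BJ)/def2-SVP in the gas phase, in electronic energy, between the reactant and the product, each at its lowest located minimum. The third functional brings a -50.3 kcal/mol reaction energy at PBE0-D3(BJ)/def2-TZVP//B3LYP-D3(BJ)/def2-SVP in the gas phase, in electronic energy, between the reactant and the product, each at its lowest located minimum. Beside it stands a -52.8 kcal/mol reaction energy at ωB97M-V/def2-TZVP//B3LYP-D3(BJ)/def2-SVP in the gas phase, in electronic energy, between the reactant and the product, each at its lowest located minimum. The series closes with a -51.4 kcal/mol reaction energy at ωB97X-D/6-311+G(d,p)//B3LYP-D3(BJ)/def2-SVP in the gas phase, in electronic energy, between the reactant and the product, each at its lowest located minimum.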